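Exam question: given the step `NC(=O)[C@H](Cc1ccc(O)c(O)c1)[CH:9]Cc1ccc(O)c(O)c1.N#C[CH:8]=[CH2:4]>>N#C[CH:8][CH2:4][C@H:9](Cc1ccc(O)c(O)c1)[C@@H](Cc1ccc(O)c(O)c1)C(N)=O`, how high is its barrier and where does it finish?

What happens here is an attack of a carbon radical on an alkene that carries an acceptor group.

Begin with the drawing. In the substrate, C9 is a carbon with one hydrogen and an unpaired electron. It is bonded to a methylene group that carries a benzene ring with two adjacent hydroxyl groups, and to a neighbouring stereocentre. That neighbour bears the primary amide group and a second methylene group with the same kind of ring. In the acrylonitrile, C4 is the methylene end of the double bond and C8 bears the cyano group. One bond forms, C9-C4, and no bond breaks. C4-C8 falls to a single bond. In the product the unpaired electron stands on C8, beside the cyano group, and C9 has become a stereocentre.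

Two questions on geometry come next: how close are C9 and C4 at the transition state, and how much of the double bond is left in C4-C8 there? The computation yields C9-C4 measuring 2.30 Å at the saddle and C4-C8 at 1.36 Å in the transition state. For comparison, the drawn double bond has C4-C8 at 1.33 Å in the path's first minimum, and the drawn single bond has C4-C8 measuring 1.49 Å at the end of the path. The new bond in that same structure has C9-C4 of length 1.55 Å at the path's product end.

A neural network potential named OrbMol v2 supplied structures and energies. For the energies, counting starts at the two partners' complex, in gas-phase electronic energy.

How much energy does it cost to bring C9 and C4 to that distance? The computed step has a barrier that comes to 3.7 kcal/mol. And where does the step finish, with the new bond made and the unpaired electron on C8? It closes with a reaction energy that comes to -27.1 kcal/mol between the path's two minima. The start is one located arrangement of the partners, in one conformer, which need not be the lowest. The potential was built to copy ωB97M-V in def2-TZVPD.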